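Which groups sit at the reacting atoms of `COC(OC)[C:7](=[CH2:2])[CH2:5][N:8]=[N+:4]=[N-:1]>>COC(OC)[C:7]([CH2:2][N:1]=[N+:4]=[N-:8])=[CH2:5]`? C7 carries a dimethoxymethyl group, a carbon with one hydrogen and two methoxy groups. C7 is also bonded to two methylene carbons, to C2 by a double bond and to C5 by a single bond. C5 bears the azide chain, whose atoms run N8, N4, N1, with the formal positive charge on N4 and the formal negative charge on N1.

As drawn, from left to right, this step is a [3,3]-sigmatropic shift of an allylic azide (Winstein rearrangement). The molecules on the two sides of this step are the same, though atoms have changed places: the step is degenerate.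

Which bonds does the drawing change between these atoms? N1-C2 forms, joining the negatively charged end of the chain to the terminal alkene carbon. N8-C5 breaks, parting the other end of the chain from its methylene carbon. C5-C7 rises to a double bond, and C7-C2 drops to a single bond.

What does the product bear that is new? C2 now carries the azide chain through N1, the formal negative charge stands on N8, and C5 is the terminal methylene of the alkene.

Electronic energies in the gas phase, barriers from the reactant at its lowest located minimum; both levels on geometries from B3LYP-D3(BJ)/def2-SVP. 24.6 kcal/mol at B3LYP-D3(BJ)/def2-SVP, 22.8 kcal/mol at B3LYP-D3(BJ)/def2-TZVP: this step's barrier moves by -1.8 kcal/mol between the two. The moves of 141 steps computed alike in its class have the median -2.2 kcal/mol; between -2.7 kcal/mol and -1.6 kcal/mol fall eight of ten moves: this step lies inside that span. For a next step of this class computed alike, add the class's median to its barrier at B3LYP-D3(BJ)/def2-SVP and allow 0.6 kcal/mol either way for the barrier at B3LYP-D3(BJ)/def2-TZVP: in the class itself that held for eight of ten or more of the steps. Taken as it is, this step's barrier at B3LYP-D3(BJ)/def2-SVP misses the one at B3LYP-D3(BJ)/def2-TZVP by 1.8 kcal/mol; adding the median gives 22.4 kcal/mol and leaves 0.4 kcal/mol: within the allowance. This step is itself among the 141 steps counted.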